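I have to make two bonds in `O=[C:5]=[C:8](Cl)Cl.CC(C)[C:4]#[C:6]C(F)(F)F>>CC(C)[C:4]1=[C:6](C(F)(F)F)[C:5](=O)[C:8]1(Cl)Cl`: C8-C4 and C5-C6. Nothing is drawn as breaking outright. C8-C5 drops to a single bond. I see C6-C4 drawn as triple on the left and double on the right. The product on the right holds a four-membered ring. As drawn, from left to right, this step is a [2+2] cycloaddition of a ketene with an alkyne to a cyclobutenone. Partner A is `O=[C:5]=[C:8](Cl)Cl`, which bears C5 and C8, and partner B is `CC(C)[C:4]#[C:6]C(F)(F)F`, which bears C4 and C6.

Now I look at what sits on the four reacting carbons. C5 carries the oxygen and C8 carries two chlorine atoms. C4 carries the isopropyl group and C6 carries the trifluoromethyl group. Each partner has two different ends. That leaves me three questions. Do the two new bonds grow in step, or does one run ahead? Which partner gives electrons to the other? What does it cost to bend each partner into shape?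

I go straight to the saddle point, which has a single imaginary frequency of 299i cm-1. The optimised structure shows lengths of 2.91 Å for C8-C4 and 1.87 Å for C5-C6 at the transition state. At the transition state, C5-C6 is further along than C8-C4. How far has each bond come? I need a scale for that: bond orders are Wiberg bond orders in the IAO basis and charges are IAO charges, at B3LYP-D3(BJ)/def2-SVP. On that scale, C5-C6 has covered 41% of the way to its product bond order at the transition state, and C8-C4 has covered 8% of the way to its product bond order. The motion along the mode tells the same bonds apart: C5-C6 makes up 97% of the stretching of the two forming bonds in the imaginary mode, and C8-C4 makes up 3% of the stretching of the two forming bonds in the imaginary mode. Where does this point lie between the two ends? On average the two forming bonds stand at 25% of their change in bond order at the transition state. The saddle point is early.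

Next, the direction of electron flow. I start with the frontier orbitals: the gap from the HOMO of partner B to the LUMO of partner A at B3LYP-D3(BJ)/def2-SVP, 5.5 eV, is smaller than the gap from the HOMO of partner A to the LUMO of partner B at B3LYP-D3(BJ)/def2-SVP, 6.6 eV. Then I check the charges themselves. Partner B has given up 0.24 e of charge at the transition state, and partner A has taken up 0.24 e of charge at the transition state.

Now the height of the step. Unless something else is named, barriers are counted from the complex of the two partners and given in electronic energy, in the gas phase, at ωB97X-D/def2-SVP//B3LYP-D3(BJ)/def2-SVP. The calculation gives a 20.3 kcal/mol barrier above the complex of the two partners, in electronic energy at ωB97X-D/def2-SVP//B3LYP-D3(BJ)/def2-SVP in the gas phase. What about the price of bending? The 20.2 kcal/mol of electronic energy to distort partner A, the 5.4 kcal/mol of electronic energy to distort partner B and the electronic interaction energy of -15.9 kcal/mol between them add up to the barrier of 9.7 kcal/mol in electronic energy above the separated molecules at B3LYP-D3(BJ)/def2-SVP in the gas phase. Where does the step end? The path closes with a -59.5 kcal/mol reaction energy between the minima at the two ends of the path, in electronic energy at ωB97X-D/def2-SVP//B3LYP-D3(BJ)/def2-SVP in the gas phase. ωB97X-D/def2-SVP puts this step's reaction energy too low: on the same geometries ωB97M-V/def2-TZVP gives -52.5 kcal/mol. ωB97M-V/def2-TZVP also gives this step a barrier of 20.7 kcal/mol above the complex of the two partners, though it may overshoot there.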